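Read from the drawing, `O=C1CC[N+:2](=[CH2:1])[N-:9]1.C[C:6]#[C:8]c1cccc(Cl)c1>>C[C:6]1=[C:8](c2cccc(Cl)c2)[N:9]2C(=O)CC[N:2]2[CH2:1]1` places a carbonyl group beside N9, a methylene end at C1, a methyl group on C6 and a chlorophenyl group on C8. Partner A is `[CH2:1]=[N+:2]1CCC(=O)[N-:9]1`, which bears C1, N2 and N9, and partner B is `C[C:6]#[C:8]c1cccc(Cl)c1`, which bears C6 and C8. In partner A, N2 carries the formal positive charge and the double bond to C1, while N9 carries the formal negative charge; the two nitrogens are bonded to each other in the ring. The step drawn here, read from left to right, is a 1,3-dipolar cycloaddition of an azomethine imine to an alkyne. Two bonds form, C1-C6 and N9-C8. C1-N2 drops to a single bond, and C6-C8 goes from triple to double in `CC1=C(c2cccc(Cl)c2)N2C(=O)CCN2C1`. By bond order is meant the Wiberg bond order in the IAO basis, by charge the IAO charge, at B3LYP-D3(BJ)/def2-SVP. Do the two new bonds advance at one pace, or does one of them move ahead? And where between the two ends of the path does the saddle point lie?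

The optimised saddle point has 2.10 Å for C1-C6 and 2.49 Å for N9-C8 at the transition state, and the product end has a C1-C6 distance of 1.52 Å at the product end of the path and an N9-C8 distance of 1.41 Å. In terms of bonding, C1-C6 stands at 37% of its change in bond order at the transition state, and N9-C8 stands at 17% of its change in bond order. Along the path N9-C8 lags behind C1-C6. The two drawn multiple bonds stand at a bond order of 1.37 for C1-N2 at the transition state and a bond order of 2.38 for C6-C8. Along the path the bonds change in one stage, and the saddle point is early.

Questions on electrons and on energy remain. Energies are given in electronic energy at ωB97M-V/def2-TZVP//B3LYP-D3(BJ)/def2-SVP in the gas phase and a barrier is counted from the separated molecules, unless something else is named. Which pairing of frontier orbitals has the narrower gap? The gap from the HOMO of partner A to the LUMO of partner B at B3LYP-D3(BJ)/def2-SVP, 5.1 eV, is larger than the gap from the HOMO of partner B to the LUMO of partner A at B3LYP-D3(BJ)/def2-SVP, 4.7 eV. What does it cost to bend each partner into its shape at the saddle point? The electronic distortion energy of partner A at B3LYP-D3(BJ)/def2-SVP in the gas phase, 11.6 kcal/mol, and that of partner B, 11.9 kcal/mol, are about the same. Set beside the attraction between the partners, the 11.6 kcal/mol of electronic energy to distort partner A, the 11.9 kcal/mol of electronic energy to distort partner B and the electronic interaction energy of -17.6 kcal/mol between them add up to the barrier of 5.9 kcal/mol in electronic energy above the separated molecules at B3LYP-D3(BJ)/def2-SVP in the gas phase. The second figure for the climb is an 11.3 kcal/mol barrier in electronic energy above the separated molecules at ωB97M-V/def2-TZVP//B3LYP-D3(BJ)/def2-SVP in the gas phase. Where does the step end? The calculation places it at a -56.2 kcal/mol reaction energy in electronic energy between the separate, relaxed molecules of the two sides at ωB97M-V/def2-TZVP//B3LYP-D3(BJ)/def2-SVP in the gas phase.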